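I start with what the forecaster could see. It had the two drawn molecules, the list of bonds that change, the method and the question. It had no energy, no length, no charge. I want to walk the same ground and then check each item against the calculation.

The reaction is `CC[C:8](C(=O)OC)=[N+:7]=[N-:9].C1[CH:5]=[CH:1]1>>CC[C@:8]1(C(=O)OC)[N:7]=[N:9][C@@H:1]2C[C@H:5]12`. To fix the names, partner A is `CC[C:8](=[N+:7]=[N-:9])C(=O)OC`, which bears N7, C8 and N9, and partner B is `[CH:1]1=[CH:5]C1`, which bears C1 and C5. I read the drawing. C8 carries an ethyl group and a methyl ester group, and it is joined to N7, which is joined to N9. C1 and C5 share the double bond of a three-membered ring. In the product C8-C5 forms and N9-C1 forms. That gives a new five-membered ring joined to the three-membered ring, which stays.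

Now the forecast. The forecaster reasoned that the ester group would pull electron density from C8 and stabilise partner A. It mistakenly thought that this would make C8 the electrophilic end, but in a diazo compound the carbon is the nucleophilic end. The forecaster pictured the three-membered ring as eager to react, so that the release on rehybridising its carbons would give a strong driving force. From that it expected the saddle point to come early on the path. It expected the carbon-carbon contact to be the shorter of the two at the saddle point, and the contact from nitrogen should then be the longer one. For the barrier the forecaster argued that the reactive alkene would help, while the stabilised partner A and the cost of bringing two molecules together would count against it. Balancing these, it guessed a value between the extremes.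

I turn to the optimised saddle point. Its reacting atoms make a ring of five, with the ester carbonyl group s-trans to the C8-N7 double bond, and it shows a single imaginary frequency of 444i cm-1. I ask about the carbon-carbon contact. The geometry has a C8-C5 distance of 2.29 Å at the transition state. On this length, the forecast of 2.25 Å for C8-C5 was 0.04 Å too short, which counts as a hit. At the far end stands a C8-C5 distance of 1.53 Å at the product end of the path.

Next the contact from nitrogen. Here I find an N9-C1 distance of 2.30 Å at the transition state. The forecast of 2.45 Å for N9-C1 was 0.15 Å too long, which counts as a hit. This bond ends with an N9-C1 distance of 1.45 Å at the product end of the path.

Lengths are one gauge. Bond orders are another, and I need the convention: the charges are IAO charges and the bond orders are of Wiberg's kind, in the IAO basis, at B3LYP-D3(BJ)/def2-SVP. In these terms the bond order of C8-C5 at the transition state, 0.27, and that of N9-C1, 0.26, are about the same. The old bonds are worth a look too. The saddle point keeps a C5-C1 bond order of 1.61 at the transition state and an N7-N9 bond order of 2.31. For the new bonds, the two forming bonds have made 27% of their change in bond order on average. As to where the saddle point lies on the path, the blind forecast that the transition state would be early holds: this is an early transition state.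

How does charge move between the two molecules? By the computed charges, partner A has given up 0.08 e of charge at the transition state. The frontier orbitals can be set beside that: the gap from the HOMO of partner B to the LUMO of partner A at B3LYP-D3(BJ)/def2-SVP, 5.2 eV, is smaller than the gap from the HOMO of partner A to the LUMO of partner B at B3LYP-D3(BJ)/def2-SVP, 6.5 eV.

Now the energies. I state the convention once: the level is ωB97M-V/def2-TZVP//B3LYP-D3(BJ)/def2-SVP in the gas phase and the energies are given in free energy (low modes after Grimme, 1 atm), unless something else is named; a barrier is counted from the separated molecules. I begin with the far side of the path. The product lies at a reaction energy of -40.4 kcal/mol in free energy (low modes after Grimme, 1 atm) between the separate, relaxed molecules of the two sides at ωB97M-V/def2-TZVP//B3LYP-D3(BJ)/def2-SVP in the gas phase.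

What does it cost to reach the saddle point? I split the electronic part. The 15.4 kcal/mol of electronic energy to distort partner A, the 6.1 kcal/mol of electronic energy to distort partner B and the electronic interaction energy of -14.6 kcal/mol between them add up to the barrier of 6.9 kcal/mol in electronic energy above the separated molecules at B3LYP-D3(BJ)/def2-SVP in the gas phase. Between the two molecules, the electronic distortion energy of partner A at B3LYP-D3(BJ)/def2-SVP in the gas phase, 15.4 kcal/mol, is larger than that of partner B, 6.1 kcal/mol.

One item is left, the barrier that the question asked for. The climb comes out as a 24.0 kcal/mol barrier in free energy (low modes after Grimme, 1 atm) above the separated molecules at ωB97M-V/def2-TZVP//B3LYP-D3(BJ)/def2-SVP in the gas phase. Against that number, the blind forecast of 17.0 kcal/mol for the barrier in free energy (low modes after Grimme, 1 atm) above the separated molecules at ωB97M-V/def2-TZVP//B3LYP-D3(BJ)/def2-SVP in the gas phase was 7.0 kcal/mol too low.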